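Look at what sits on the reacting atoms in `C[C:8](=[O:4])[N:6](O)[C:3]#N>>C/[C:8]([O:4][C:3]#N)=[N:6]\O`: C8 carries a methyl group and a double bond to O4, N6 carries a hydroxyl group, and C3 is the carbon of a cyano group.

The steps classed with this one are steps that start from one molecule, taken from two public data sets and computed anew; they share one pattern of bonds with it: a carbon-oxygen bond forms, a carbon-nitrogen bond breaks, a carbon-nitrogen single bond becomes a double bond and a carbon-oxygen double bond becomes a single bond. For the class it counts which bonds change and which of them share an atom, nothing else in the molecule; no member has more than 10 non-hydrogen atoms.

So what is the reactant? It is one open-chain molecule, an acetyl group joined to N6, and N6 has three neighbours: C8, C3 and the hydroxyl oxygen. Every atom is drawn with zero formal charge, and both sides hold the same atoms, so you are looking at an isomerisation. Where does the cyano group go? To O4: O4-C3 forms and N6-C3 breaks, so the cyano group passes from nitrogen to oxygen in this one step. And what happens between C8 and its two neighbours? C8-N6 rises to a double bond and C8-O4 drops to a single bond. How are the reacting atoms arranged at the saddle point? They form a ring of four atoms, running C8, O4, C3, N6 and back to C8. What is new in the product? O4 now bridges C8 and C3, and N6 bears the hydroxyl group and its double bond to C8.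

In this class one molecule passes through the saddle point; level, geometries and harmonic frequencies: B3LYP-D3(BJ)/def2-SVP, gas phase; both barriers count from the minimum at the reactant end of the path. Vibrations keep half a quantum each even at absolute zero: the zero-point energy; its change on the way to the saddle point goes into the barrier. For this step the calculation gives 52.8 kcal/mol in electronic energy and 51.8 kcal/mol with zero-point energy: its correction is -1.0 kcal/mol. The class is counted over 111 steps: their median correction is -2.5 kcal/mol, and four in five of them fall between -2.8 kcal/mol and -1.6 kcal/mol; the step told here lies over that range. On a further step of the class take 2.5 kcal/mol off the electronic barrier and keep a margin of 0.9 kcal/mol: that held in at least four of five counted steps. Tried on this step: 52.8 kcal/mol with 2.5 kcal/mol taken off comes to 50.3 kcal/mol; the calculation gives 51.8 kcal/mol: 1.5 kcal/mol off, outside the margin.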